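`F[C:9](F)(F)[S@+:1]([CH2-:4])[CH2:5][CH3:6]>>F[C:9](F)(F)[S:1][CH3:4].[CH2:5]=[CH2:6]`

`c1c[c:9]([S@@+:1]([CH2-:4])[CH2:5][CH3:6])ccn1>>c1c[c:9]([S:1][CH3:4])ccn1.[CH2:5]=[CH2:6]`

As drawn, from left to right, either reaction is an alpha',beta elimination of a free sulfonium ylide over five centres, the ylide carbon taking the beta hydrogen, giving an alkene and a sulfide.

Both reactions share one reacting framework. S1 is a sulfonium centre with a positive formal charge, bonded to the three carbons C4, C5 and C9. C4 is the ylide carbon, a methylene end with a negative formal charge, and the two charges leave each reactant neutral overall. C5 and C6 make up the ethyl group on S1, and H6 is one of the hydrogens on its terminal carbon, C6. One bond forms, H6-C4, and two break, H6-C6 and C5-S1. C6-C5 rises to a double bond. The one group that is changed is the group on S1, attached through C9. In the trifluoromethyl member, C9 bears three fluorines; in the 4-pyridyl member, C9 is the ring carbon opposite the ring nitrogen. The changed group therefore sits directly on S1, an atom that gives up a bond, and none of its own bonds stands among those drawn as forming or breaking. C5 and C6 leave as ethylene in both reactions. The other product is a neutral sulfide, in which C4 has become a methyl group on S1: the trifluoromethyl member gives methyl trifluoromethyl sulfide, and the 4-pyridyl member gives methyl 4-pyridyl sulfide.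

No lower barrier is named where the two lie within 1.0 kcal/mol; one set of geometries, from B3LYP-D3(BJ)/def2-SVP, serves both levels; the barriers are given in electronic energy, in the gas phase; the two barriers have the same kind of zero: the reactant at its lowest located minimum. The trifluoromethyl member comes to a barrier of 13.9 kcal/mol at B3LYP/def2-SVP, the 4-pyridyl member to one of 10.9 kcal/mol: the two lie 3.0 kcal/mol apart, and the 4-pyridyl member has the lower barrier. At B3LYP-D3(BJ)/def2-SVP one finds a barrier of 13.3 kcal/mol for the trifluoromethyl member and of 11.2 kcal/mol for the 4-pyridyl member: the 4-pyridyl member has the lower barrier, by 2.1 kcal/mol. The trifluoromethyl member's barrier moves by -0.6 kcal/mol from B3LYP/def2-SVP to B3LYP-D3(BJ)/def2-SVP, the 4-pyridyl member's by +0.3 kcal/mol: the gap (the 4-pyridyl member's barrier less the trifluoromethyl member's) goes from -3.0 kcal/mol to -2.1 kcal/mol and so moves by 0.9 kcal/mol. For the 51 pairs counted in this class, which 49 reactions make up, the sizes of the moves have these medians: 0.2 kcal/mol for a barrier, 0.4 kcal/mol for a gap; for eight of ten gaps the move is 0.8 kcal/mol or less; where the gap is called at B3LYP/def2-SVP, in 26 pairs, the order holds at B3LYP-D3(BJ)/def2-SVP in 14, turns in none and is too close to call in 12; the class's count takes in this pair too. If a further pair of this class is in question, the gap at B3LYP-D3(BJ)/def2-SVP is estimated as the gap at B3LYP/def2-SVP, plus or minus 0.8 kcal/mol in eight cases of ten; a barrier by itself moves by 0.2 kcal/mol in the median, no further than a gap (0.4 kcal/mol); these numbers leave aside how near either level comes to the truth. This pair's gap moves by 0.9 kcal/mol, beyond the allowance of 0.8 kcal/mol; and the order stands: the lower barrier is the 4-pyridyl member's at B3LYP/def2-SVP and at B3LYP-D3(BJ)/def2-SVP.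

How often such an estimate holds was counted on some computed cases of the class; for further cases it may hold less often.

The barriers are better taken from ωB97M-V/def2-TZVP, which on the same geometries gives 21.9 kcal/mol for the trifluoromethyl member and 20.6 kcal/mol for the 4-pyridyl member.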